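I read the step off `C[C:2](=[S:5])[O:4][c:9]1cccc(-c2ccc(F)cc2)c1>>C[C:2]([S:5][c:9]1cccc(-c2ccc(F)cc2)c1)=[O:4]`: C9-S5 forms and C9-O4 breaks. The step drawn here, read from left to right, is a 1,3 shift of an aryl group from oxygen to sulfur in O-aryl thiono compounds.

Now the surroundings of those atoms. C9 is a carbon of a benzene ring, and that ring carries a para-fluorophenyl group in the meta position to C9. C2 carries a methyl group and stays bonded to both O4 and S5. The aryl group therefore has to travel from O4 to S5, with C2 as the bridge between them. That is not the whole change. O4-C2 rises to a double bond, and C2-S5 drops to a single bond.

So I have four bonds to watch, and I set out my questions. Is there an intermediate between the two ends, or does one saddle point connect them? How long are the two bonds at C9 there? How far has each one come? How high is the climb, and where does the step end?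

I take the path itself next. The path has a single stage. The saddle point has a single imaginary frequency of 571i cm-1.

Now the geometry, starting from the reactant, which has C9-O4 measuring 1.39 Å at the reactant end of the path. The saddle point shows C9-S5 at 2.30 Å and C9-O4 at 1.87 Å at the transition state. The product has C9-S5 measuring 1.78 Å at the product end of the path.

Lengths of two different bonds are hard to compare directly, so I switch to bond orders. By bond order is meant the Wiberg bond order in the IAO basis, by charge the IAO charge, at B3LYP-D3(BJ)/def2-SVP. At C9, the optimised structure has a bond order of 0.53 for C9-S5 at the transition state and a bond order of 0.43 for C9-O4. At C2, it has a bond order of 1.49 for O4-C2 and a bond order of 1.38 for C2-S5.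

How far has each bond at C9 come? C9-S5 stands at 52% of its change in bond order, and C9-O4 stands at 55% of its change in bond order. Which of the two has come further? At the transition state, C9-O4 and C9-S5 are about equally far along. Where does this point lie between the two ends? The saddle point is central.

Which bond carries the motion across the saddle point? Of the stretching of the two forming and breaking bonds in the imaginary mode, C9-O4 makes up 73%.

What happens to the charge on the two atoms that trade the aryl group? The oxygen has a charge of -0.28 e on O4 at the reactant end of the path and a charge of -0.35 e on O4 at the transition state. The sulfur has a charge of -0.15 e on S5 at the reactant end of the path and a charge of -0.04 e on S5 at the transition state.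

Now I can ask about the climb. What follows is electronic energy at ωB97M-V/def2-TZVP on geometries from B3LYP-D3(BJ)/def2-SVP in the gas phase, with each barrier counted from the minimum at the reactant end of the path, wherever nothing else is named. The calculation puts the step at a 43.7 kcal/mol barrier at ωB97M-V/def2-TZVP//B3LYP-D3(BJ)/def2-SVP in the gas phase, in electronic energy, above the minimum at the reactant end of the path.

Does a surrounding continuum move that figure? Going from the gas phase to the SMD (solvation model based on density) continuum model of acetonitrile at B3LYP-D3(BJ)/def2-SVP, in electronic energy, moves the barrier, counted from the reactant at its lowest located minimum, by 0.4 kcal/mol: the two values count as about the same.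

One question is left: where does the step end? It ends with a -11.8 kcal/mol reaction energy at ωB97M-V/def2-TZVP//B3LYP-D3(BJ)/def2-SVP in the gas phase, in electronic energy, between the minima at the two ends of the path.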